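How does the carbene in this reaction get onto the ring, and how high is the climb on the way there?

Good question, and the place to begin is the reactant end of the path, with the two structures in front of us: `F[C:6]F.F[C:9]1=[CH:3]CCCC1>>F[C:6]1(F)[C@:9]2(F)CCCC[C@H:3]12`. Read the left side atom by atom. C6 is the carbene carbon: it carries two fluorine atoms and nothing else. The other partner is a six-membered ring with one double bond, C9-C3. C9 bears a fluorine atom and C3 bears a hydrogen atom, and the remaining four ring atoms are methylene groups. Now read the right side. C6 is bonded to both C9 and C3, so a three-membered ring has closed onto the six-membered one, and the two fluorine atoms on C6 are still in place. Two bonds form, then: C6-C9 and C6-C3. C9-C3 drops to a single bond and stays in the ring. The step drawn here, read from left to right, is an addition of a singlet carbene to an alkene (cyclopropanation).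

We need two conventions to follow the path. The level here is B3LYP-D3(BJ)/def2-SVP in the gas phase and the kind of energy electronic energy, save where another is named; a barrier is measured from the complex of the two partners. For the bonds, the bond orders are of Wiberg's kind, in the IAO basis.

Keep your eye on three atoms, C6, C9 and C3, and on the two distances from C6. In the calculation, the point at 3% of the stretch of the path in which the bonds change has an electronic energy at B3LYP-D3(BJ)/def2-SVP in the gas phase of 1.0 kcal/mol above the complex of the two partners, with 2.81 Å for C6-C9 (bond order 0.09), 2.50 Å for C6-C3 (0.12).

The path from here carries C6 towards C9 and C3 through a transition state. Where does that transition state lie? 37% of the stretch of the path in which the bonds change lies before the transition state. How high does it stand? The computed crest is a barrier of 4.4 kcal/mol above the complex of the two partners, in electronic energy at B3LYP-D3(BJ)/def2-SVP in the gas phase, and beside it stands a barrier of 9.8 kcal/mol above the complex of the two partners, in electronic energy at ωB97M-V/def2-TZVP//B3LYP-D3(BJ)/def2-SVP in the gas phase. How far have the two forming bonds to C6 come at that point? Early or late is judged here by the bond orders: on average the two forming bonds have come 38% of their way at the transition state (early under 40%, late over 60%), which makes it early; the place on the way, in per cent of the stretch, is a second measure. The path runs in two stages through a single transition state, with no minimum between them.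

Now go back to C6-C9 and C6-C3 and read the same two bonds again, on the other side of the crest: the point at 76% of the stretch of the path in which the bonds change has an electronic energy at B3LYP-D3(BJ)/def2-SVP in the gas phase of 0.1 kcal/mol below the complex of the two partners, with 2.10 Å for C6-C9 (bond order 0.62), 1.51 Å for C6-C3 (0.94). The point at 76% of that stretch is not the path's end: its energy stands 42.1 kcal/mol above the minimum at the product end of the path. The step comes with a -42.2 kcal/mol reaction energy between the minima at the two ends of the path, in electronic energy at B3LYP-D3(BJ)/def2-SVP in the gas phase.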